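Student: How high is the barrier when this diazo compound adds to ethylene, and what does that number depend on?

Tutor: Start with the drawn structures. In `CC(=O)[C:8](C)=[N+:3]=[N-:1]` the carbon C8 carries an acetyl group and a methyl group, and it is joined through N3 to the end nitrogen N1. The partner `[CH2:9]=[CH2:6]` has nothing but hydrogen on C9 and C6. Two bonds form: C8-C9 closes at the carbon end, and N1-C6 closes at the nitrogen end. The result is `CC(=O)[C@@:8]1(C)[N:3]=[N:1][CH2:6][CH2:9]1`, in which C8 has four carbon or nitrogen neighbours. At the transition state the reacting atoms form a ring of five atoms, and the acetyl carbonyl group is turned s-trans to the reacting C8-N3 double bond.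

Before any number, a forecaster looked at these structures alone. The forecaster reasoned that the acetyl group conjugates with the diazo unit and should make it slower to react. It thought that the methyl group on C8 would hamper the approach of C9 and push the barrier up further. For the reaction energy, the forecaster argued that two new sigma bonds bought with pi bonds should release a good deal of energy. It expected the lost conjugation and the new quaternary carbon to take some of that back.

Now we need a convention: the level is ωB97M-V/def2-TZVP//B3LYP-D3(BJ)/def2-SVP in the gas phase and the energies are given in electronic energy, unless something else is named; a barrier is counted from the separated molecules. For the climb to the saddle point, the calculation finds a barrier of 16.3 kcal/mol in electronic energy above the separated molecules at ωB97M-V/def2-TZVP//B3LYP-D3(BJ)/def2-SVP in the gas phase. On that height, the blind forecast of 23.0 kcal/mol for the barrier in electronic energy above the separated molecules at ωB97M-V/def2-TZVP//B3LYP-D3(BJ)/def2-SVP in the gas phase was 6.7 kcal/mol too high. Across the whole step there is a reaction energy in electronic energy between the separate, relaxed molecules of the two sides at ωB97M-V/def2-TZVP//B3LYP-D3(BJ)/def2-SVP in the gas phase that comes to -34.0 kcal/mol. The blind forecast of -28.0 kcal/mol for the reaction energy in electronic energy between the separate, relaxed molecules of the two sides at ωB97M-V/def2-TZVP//B3LYP-D3(BJ)/def2-SVP in the gas phase was 6.0 kcal/mol too high.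

The same saddle point can be quoted with other numbers: keeping the structures of the saddle point and of the minima on both sides as B3LYP-D3(BJ)/def2-SVP gave them, the barrier in electronic energy above the separated molecules in the gas phase is 13.2 kcal/mol at B3LYP-D3(BJ)/def2-SVP, 13.8 kcal/mol at M06-2X/6-31G(d), 17.6 kcal/mol at M06-2X/def2-TZVP, 12.2 kcal/mol at PBE0-D3(BJ)/def2-SVP and 16.3 kcal/mol at ωB97M-V/def2-TZVP. Take the shifts one at a time. With the triple-zeta variant, set against B3LYP-D3(BJ)/def2-SVP, M06-2X/def2-TZVP//B3LYP-D3(BJ)/def2-SVP raises the barrier, counted from the separated molecules, by 4.4 kcal/mol, both in electronic energy in the gas phase. Next, set against B3LYP-D3(BJ)/def2-SVP, M06-2X/6-31G(d)//B3LYP-D3(BJ)/def2-SVP moves the barrier, counted from the separated molecules, by 0.6 kcal/mol, which counts as about the same, both in electronic energy in the gas phase. Finally, set against B3LYP-D3(BJ)/def2-SVP, PBE0-D3(BJ)/def2-SVP//B3LYP-D3(BJ)/def2-SVP moves the barrier, counted from the separated molecules, by 1.0 kcal/mol, which counts as about the same, both in electronic energy in the gas phase.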